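Which groups sit on the reacting atoms? In `CC(=O)[CH2:5][O:9][N:2](C)C>>CC(=O)[CH2:5][N+:2](C)(C)[O-:9]` the methylene carbon C5 stands between the ketone carbonyl and O9, and O9 is bonded to N2, which carries two methyl groups. A carbon-nitrogen bond forms and a carbon-oxygen bond breaks: this pattern the step shares with the other members of its class, steps that start from one molecule, all from two public data sets, all recomputed alike. For the class it counts which bonds change and which of them share an atom, nothing else in the molecule; no member has more than 10 non-hydrogen atoms.

What kind of molecule is the reactant? It is a hydroxylamine ether: O9 links the two parts of the chain, a ketone side ending at C5 and an amine side ending at N2. No atom in it carries a formal charge.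

Which bonds change? Two bonds change, both at C5: C5-O9 breaks and C5-N2 forms. The methylene carbon exchanges its oxygen neighbour for a nitrogen neighbour.

What is new in the product? The new bond C5-N2 gives N2 four neighbours, namely C5, O9 and the two methyl groups, and a formal positive charge. O9 now has N2 as its one neighbour and bears a formal negative charge. The product is an amine oxide, neutral overall, with its two formal charges on adjacent atoms.

Gas phase, electronic energies, barriers from the minimum at the reactant end of the path; the geometries come from B3LYP-D3(BJ)/def2-SVP.

From B3LYP/def2-SVP to B3LYP-D3(BJ)/def2-SVP this step's barrier goes from 75.5 kcal/mol to 73.3 kcal/mol: by -2.2 kcal/mol. Of its class 120 steps are computed alike: for them that move has a median of -0.8 kcal/mol, and eight of ten lie between -1.8 kcal/mol and -0.2 kcal/mol: this step lies under the lower end of that span. The class's median move, -0.8 kcal/mol, is smaller than the allowance, so it is the allowance that counts; for a next step of this class computed alike, add the class's median to its barrier at B3LYP/def2-SVP and allow 1.0 kcal/mol either way for the barrier at B3LYP-D3(BJ)/def2-SVP: eight of ten or more of the counted steps lay inside. With nothing added this step's barrier at B3LYP/def2-SVP lies 2.2 kcal/mol from the one at B3LYP-D3(BJ)/def2-SVP; the class's median brings it to 74.7 kcal/mol, which is 1.4 kcal/mol off: outside the allowance. This step is itself among the 120 steps counted.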